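`C[Si:5](C)(C)[N:9](c1cccnc1)[CH:1]=[O:6]`

Si5-O6 has to be made and Si5-N9 has to be broken in `C[Si:5](C)(C)[N:9](c1cccnc1)[CH:1]=[O:6]>>C[Si:5](C)(C)[O:6]/[CH:1]=[N:9]/c1cccnc1`. The step drawn here, read from left to right, is a 1,3-shift of a silyl group from nitrogen to oxygen.

What is the molecule on the left? It is a formamide. N9 bears no hydrogen and has three single bonds: one to Si5, one to C1, and one to a pyridine ring. The ring is attached through a carbon that has one carbon between it and the ring nitrogen. Si5 carries three methyl groups, which makes it a trimethylsilyl group. C1 bears one hydrogen and is double-bonded to O6.

What is the molecule on the right? It is a silyl formimidate. O6 has two single bonds, one to Si5 and one to C1. C1 bears one hydrogen and is double-bonded to N9, and N9 carries the pyridine ring. The drawing puts O6 and the pyridine ring on opposite sides of that double bond.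

How do the bonds around C1 differ between the two sides? N9-C1 rises to a double bond. C1-O6 drops to a single bond. On the left, the old partner of Si5 and its new partner are both bound to C1.

The comparison is of electronic energies in the gas phase; the geometries come from B3LYP-D3(BJ)/def2-SVP and stay the same at both levels; a reaction energy is the difference between the reactant and the product, each at its lowest located minimum. The reaction energy of this step is 1.7 kcal/mol at B3LYP-D3(BJ)/def2-SVP, 0.2 kcal/mol at B3LYP-D3(BJ)/def2-TZVP, a shift of -1.5 kcal/mol. In this class, with 198 steps counted, shifts run from -2.3 kcal/mol to -1.5 kcal/mol in eight cases of ten, with a median of -1.7 kcal/mol; this step is among those counted and lies at the upper end of that span. On a further step of the class, take 1.7 kcal/mol off its reaction energy at B3LYP-D3(BJ)/def2-SVP to estimate the one at B3LYP-D3(BJ)/def2-TZVP, allowing 0.6 kcal/mol (how far that span reaches from its median); the margin tells how well the one level can stand in for the other in this class, not how accurate either is. For this step the rule yields 1.7 kcal/mol less 1.7 kcal/mol, that is 0.0 kcal/mol, against 0.2 kcal/mol at B3LYP-D3(BJ)/def2-TZVP, 0.2 kcal/mol away, inside the margin.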